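`C([CH:1]=[O:11])/[CH:2]=[CH:3]\[OH:10].[H][H]`

Let us start with the bookkeeping, and you can tick the bonds off as I name them. Three bonds have to be made: C2-Ha forms, C1-Hb forms, and O11-H10 forms. Two have to go: Hb-Ha breaks and O10-H10 breaks. The whole event is `C([CH:1]=[O:11])/[CH:2]=[CH:3]\[OH:10].[H][H]>>C([CH2:1][OH:11])[CH2:2][CH:3]=[O:10]`.

Now look at who brings what. The organic partner is `C([CH:1]=[O:11])/[CH:2]=[CH:3]\[OH:10]`. It carries an aldehyde group at C1 with its oxygen O11, and at the other end an enol, where C2 and C3 are joined by a double bond and O10 on C3 holds the hydrogen H10. The other partner is dihydrogen, `[H][H]`. The product is `C([CH2:1][OH:11])[CH2:2][CH:3]=[O:10]`. What do you read there? C1 now bears Hb and a hydroxyl group made of O11 and the former H10. C2 bears Ha. C3 and O10 make up the new aldehyde. So C1-O11 drops to a single bond, C3-O10 rises to a double bond, and C3-C2 drops to a single bond.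

Count the reacting atoms round the loop: C1, Hb, Ha, C2, C3, O10, H10, O11, and back to C1. That is a ring of eight atoms.

What is open? Where on the path does the transition state lie? Do the two carbon-hydrogen bonds change at once or in turn? What about the two bonds of the travelling hydrogen H10? And how high is the climb?

Two conventions, and then we walk. On bonding, bond orders are Wiberg bond orders in the IAO basis. On energies, the level is B3LYP-D3(BJ)/def2-SVP in the gas phase and the energies are given in electronic energy, unless something else is named; a barrier is counted from the complex of the two partners.

Go to the top of the path and check all five bonds in the ring, with an eye on where H10 stands between its two oxygens and on the distance between Hb and Ha. The calculation finds that at 49% of the stretch of the path in which the bonds change the electronic energy at B3LYP-D3(BJ)/def2-SVP in the gas phase is 37.0 kcal/mol above the complex of the two partners, with C2-Ha at 1.64 Å (bond order 0.29), C1-Hb at 1.66 Å (0.30), O11-H10 at 1.12 Å (0.53), Hb-Ha at 0.93 Å (0.55), O10-H10 at 1.34 Å (0.34). Is that the saddle point? Yes: the transition state lies at 49% of the stretch of the path in which the bonds change. How is its position judged? By the calculation, judged by how far the bond changes have come, the transition state is central.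

The climb comes out as a barrier of 37.0 kcal/mol in electronic energy above the complex of the two partners at B3LYP-D3(BJ)/def2-SVP in the gas phase. On the same geometries, the second calculation gives a barrier of 44.0 kcal/mol in electronic energy above the complex of the two partners at ωB97M-V/def2-TZVP//B3LYP-D3(BJ)/def2-SVP in the gas phase.

Now the sequence. For the two hydrogens delivered to carbon, the calculation finds that along the path C1-Hb and C2-Ha change together. For H10 between its oxygens, along the path O10-H10 and O11-H10 change together. Is there an order between the two pairs that the calculation does settle? One: along the path O10-H10 changes before C2-Ha. As for the overall shape, the path has a single stage.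

Finally, move to the product end and look at the same five bonds once again, above all at what is left between Hb and Ha and between O10 and H10. The calculation finds that at 97% of the stretch of the path in which the bonds change the electronic energy at B3LYP-D3(BJ)/def2-SVP in the gas phase is -16.1 kcal/mol above the complex of the two partners, with C2-Ha at 1.11 Å (bond order 0.88), C1-Hb at 1.13 Å (0.92), O11-H10 at 0.97 Å (0.73), Hb-Ha at 1.79 Å (0.01), O10-H10 at 1.54 Å (0.15).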